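`COc1ccc([C:5]2=[CH:8][CH2:1][C:2](=[O:3])[C@@H:7]2C)cc1`

Start with what sits on the ring of the reactant: C5 carries an aryl ring with a methoxy group para to the point of attachment, C7 carries a methyl group and one hydrogen, and C2 is the ketone carbon, double-bonded to O3. The step as drawn: `COc1ccc([C:5]2=[CH:8][CH2:1][C:2](=[O:3])[C@@H:7]2C)cc1>>COc1ccc(/[C:5]([CH:8]=[CH2:1])=[CH:7]\C)cc1.[C-:2]#[O+:3]`. The step drawn here, read from left to right, is a cheletropic loss of carbon monoxide from a cyclic ketone to a diene.

The cyclic ketone is a five-membered carbocycle, and walking round it gives C5, C8, C1, C2, C7 and back to C5. C5 and C8 share the one carbon-carbon double bond of the ring. C5 bears no hydrogen: its three partners are the aryl ring, C8 and C7. C8 bears one hydrogen. C1 is a methylene carbon between C8 and the carbonyl carbon. C7 is the one stereocentre of the molecule, a methine carbon between C5 and C2. The carbonyl carbon C2 has C1 and C7 as its ring neighbours, and these are the two ring bonds that go. C1-C2 breaks. C7-C2 breaks. C2 and O3 leave the ring as one unit, and C2-O3 rises to a triple bond in carbon monoxide. Four ring carbons remain, as the open chain C1, C8, C5, C7. C1-C8 rises to a double bond. C5-C7 rises to a double bond. C8-C5 drops to a single bond. No pair of atoms gains a bond that was absent in the reactant, and each carbon of the chain keeps the hydrogens it had. The ring is gone in the organic product: C1 is now the terminal methylene end of the diene, C5 keeps the aryl ring at an inner diene position, and C7 is a trigonal carbon holding the methyl group, with a defined geometry drawn at C5-C7.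

In this class one molecule passes through the saddle point; level, geometries and harmonic frequencies: B3LYP-D3(BJ)/def2-SVP; an ideal gas, 298.15 K, 1 atm; barriers count from the reactant at its lowest located minimum. Added here are the changes in zero-point energy and thermal enthalpy and the entropy term, which is minus the temperature times the change in entropy. 53.8 kcal/mol in electronic energy, 50.7 kcal/mol in free energy: a correction of -3.1 kcal/mol. The entropy term alone comes to -0.9 kcal/mol: a single molecule keeps its translation and nearly all its rotation on the way to the saddle point. Over 383 counted reactions of the class: a median of -3.0 kcal/mol, -3.6 kcal/mol to -2.4 kcal/mol for four in five; here it lies inside that range. What to try on a further reaction of the class: take off 3.0 kcal/mol, allow a margin of 0.6 kcal/mol; at least four cases in five stayed inside that. 53.8 kcal/mol less 3.0 kcal/mol leaves 50.8 kcal/mol; computed: 50.7 kcal/mol; the gap, 0.1 kcal/mol, lies inside the margin.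

How often such an estimate holds was counted on some computed cases of the class; for further cases it may hold less often.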